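Before any number is quoted, what do the drawn structures say? In `CC(C)[O-:4]` the oxygen O4 bears the negative charge and sits on a carbon that carries two methyl groups. In `C[C:2]1(C)C[O:3]1` a ring of three atoms holds the oxygen O3, a methylene carbon and C2, and C2 carries two methyl groups of its own. The whole step is `CC(C)[O-:4].C[C:2]1(C)C[O:3]1>>CC(C)[O:4][C:2](C)(C)C[O-:3]`. O4-C2 forms and C2-O3 breaks. The ring opens, and the negative charge ends on O3, now an alkoxide oxygen on the methylene carbon. C2 has four carbon or oxygen neighbours on either side of the step and no hydrogen.

That leaves the questions a sceptic has to ask. How high is the saddle point of this attack at C2? And when someone says "the barrier", which quantity is meant, counted from where, and in what surroundings? These answers have to be given ahead of any figure. The convention is this: the level is ωB97M-V/def2-TZVP//B3LYP-D3(BJ)/ma-def2-SVP (with p functions on hydrogen) in a conductor-like polarizable continuum model of methanol and the energies are given in electronic energy, unless something else is named; a barrier is counted from the separated molecules; the geometries were optimised in that medium too.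

With the convention fixed, the attack of O4 on C2 has a 16.7 kcal/mol barrier in electronic energy above the separated molecules at ωB97M-V/def2-TZVP//B3LYP-D3(BJ)/ma-def2-SVP (with p functions on hydrogen) in a conductor-like polarizable continuum model of methanol.

Is that the one figure this saddle point can carry? What happens when the geometries are kept as they are and only the description of the energy is exchanged? Asked in that way, the barrier in electronic energy above the separated molecules in a conductor-like polarizable continuum model of methanol, always with the saddle point and the minima on both sides as optimised at B3LYP-D3(BJ)/ma-def2-SVP (with p functions on hydrogen), comes to 15.3 kcal/mol at B3LYP-D3(BJ)/ma-def2-SVP (with p functions on hydrogen), 13.4 kcal/mol at B3LYP-D3(BJ)/def2-TZVP, 20.2 kcal/mol at M06-2X/def2-TZVP, 18.0 kcal/mol at ωB97X-D/def2-TZVP and 16.7 kcal/mol at ωB97M-V/def2-TZVP.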